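The question is what the step `CN(C)Cc1ccccc1Sc1ccc(Br)[c:4]c1N(C[CH:9]=[CH2:1])C(=O)c1ccc(F)cc1>>CN(C)Cc1ccccc1Sc1ccc(Br)[c:4]2c1N(C(=O)c1ccc(F)cc1)C[CH:9][CH2:1]2` does to its bonds and how high its barrier is.

C1-C4 has to form, and C1-C9 falls to a single bond; no bond breaks as drawn. C4 is the ring carbon that carries the unpaired electron in the reactant. One of its ring neighbours bears the bromine, and the other bears the nitrogen. That nitrogen holds a para-fluorobenzoyl group and the allyl group, whose methylene group links it to C9. C1 is the terminal carbon of the allyl group. The ring carbon next to the one bearing nitrogen carries sulfur, which links the ring to a second aryl ring with a dimethylaminomethyl group. In the product, C1 and C4 are bonded and C9 carries the unpaired electron. The change drawn is an attack of an aryl radical on an allyl group that makes a six-membered ring.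

How far apart are C1 and C4 in the transition structure, and what has become of the double bond between C1 and C9 there? The computed structure shows a C1-C4 separation of 2.39 Å at the transition state and a C1-C9 distance of 1.34 Å at the saddle. The allyl double bond itself starts with C1-C9 of length 1.32 Å at the reactant end of the path. The closed ring has C1-C4 measuring 1.51 Å at the product end of the path and a C1-C9 distance of 1.49 Å in the path's last minimum.

How high does the barrier lie? For the energies, counting starts at the minimum on the reactant side, in gas-phase free energy (1 atm, 298 K, low modes after Grimme). Both geometries and energies are those of OrbMol v2 (a neural network potential). The ring closure costs a 2.7 kcal/mol barrier. One starting conformer lies behind the barrier.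

And what is the energy balance of the step? The calculation yields a reaction energy that comes to -39.7 kcal/mol between the two end minima. The potential approximates ωB97M-V with def2-TZVPD.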